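`C1([c:5]2[c:3]([NH:7][C:4]([c:2]3ccccc3)=[O:1])n3c(n2)ccc(Br)c3)CCCC1`

The part that moves is the link C4-N7, the amide bond of this molecule: `C1([c:5]2[c:3]([NH:7][C:4]([c:2]3ccccc3)=[O:1])n3c(n2)ccc(Br)c3)CCCC1`. The carbonyl carbon C4 carries O1 and, through C2, a phenyl ring. N7 carries H7 and the ring carbon C3 of a fused heteroaryl system with a bromine on its outer ring, and the neighbouring ring carbon C5 holds a cyclopentyl ring. What happens here is a turn around the bond from carbon to nitrogen in an N-aryl amide. C3 and H7 trade places: C3 is on the side of O1 before the turn, H7 after the turn. The origin of structures and energies is a neural network potential named OrbMol v2.

The forecaster, given the kind of step, the drawing and a short note on the start and no number, read the start as the usual secondary amide arrangement and the end as the form with the fused ring beside the phenyl. It took the loss of donation from the nitrogen lone pair into the carbonyl as the main cost of the turn. It reasoned that the phenyl on C4 already competed for the acceptor ability of the carbonyl, and that the electron-rich heteroaryl could take up some of the lone pair once released. The cyclopentyl on C5 and the neighbouring ring, it judged, forced the heteroaryl well out of the amide plane, leaving little ground-state conjugation to lose, and some crowding was relieved at the transition state. It therefore placed the barrier a little below that of simple alkyl amides. It put the end form uphill, since the aromatic rings sat side by side and the start enjoyed a favourable contact between O1 and nearby ring hydrogens, although partial face-to-face attraction offset some of this cost. At the saddle point it pictured C4-N7 losing its partial double character and stretching as the nitrogen pyramidalised.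

Energies are gas-phase electronic energy, counted from the starting minimum. Along this path the turn costs a barrier of 13.2 kcal/mol. The path began from one initial conformer. The guess for the barrier, 15.5 kcal/mol, came out 2.3 kcal/mol too high. The second minimum sits 1.4 kcal/mol below the first, which leaves 14.6 kcal/mol for the reverse step. On the end minus the start the forecaster said 3.0 kcal/mol, which is 4.4 kcal/mol too high.

The geometry follows the same three points. At the transition state C4-N7 reads 1.45 Å; it is 1.38 Å before the turn and 1.39 Å after the turn. For the axis at the saddle point the forecast came to 1.44 Å, 0.01 Å too short. At the transition state the sum of the three bond angles at N7 comes to about 340°; it is 360° before the turn and 356° after the turn. Before the turn the torsion angle O1-C4-N7-H7 is about 170°, at the saddle point 72°, after the turn about 5°, and before the turn the dihedral angle O1-C4-N7-C3 is about -5°, at the transition state -60°, after the turn about 160°. At the transition state both groups on N7 lean toward O1, one on each face of the carbonyl plane. C4-O1 goes from 1.21 Å before the turn to 1.20 Å at the transition state and to 1.21 Å after the turn, and C4-C2 goes from 1.50 Å before the turn to 1.49 Å at the transition state and to 1.50 Å after the turn. A turn about N7-C3 comes with the motion. Before the turn the tilt about N7-C3, counted from flat, is about 70°, at the saddle point about 80°, after the turn about 55°. OrbMol v2 was trained to match ωB97M-V with def2-TZVPD. The group joined through C4-C2 turns as well. Only one of the two ways over the top was calculated.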